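`CC(C)[C@:7]1(C)[CH:8]=[CH:1][S:4]1`

Two groups sit on C7 in `CC(C)[C@:7]1(C)[CH:8]=[CH:1][S:4]1>>CC(C)/[C:7](C)=[CH:8]/[CH:1]=[S:4]`: a methyl group and an isopropyl group. C8 and C1 carry one hydrogen each, and S4 carries none. The step drawn here, read from left to right, is a four-electron ring opening of a 2H-thiete. The molecule on the left is a four-membered ring of S4, C1, C8 and C7, with S4 between C1 and C7 and a double bond between C1 and C8. C7 is a stereocentre there, drawn with one fixed configuration. The molecule on the right is an open chain, a thioaldehyde with sulfur doubly bonded to C1 at one end and a carbon-carbon double bond next to that group. No new pair of atoms is joined. The bond S4-C7 breaks. S4-C1 rises to a double bond, C8-C7 rises to a double bond, and C1-C8 drops to a single bond. The isopropyl group on C7 is drawn trans to C1 across C8-C7.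

Both levels are run on one set of geometries, from B3LYP-D3(BJ)/def2-SVP; the energies are electronic, in the gas phase; a reaction energy is the difference between the reactant and the product, each at its lowest located minimum. This step's reaction energy is -5.6 kcal/mol at M06-2X/def2-TZVP and -4.1 kcal/mol at ωB97M-V/def2-TZVP, a shift of +1.5 kcal/mol. For this class (106 counted steps), the shift has a median of +1.4 kcal/mol, eight of ten from +0.6 kcal/mol to +2.1 kcal/mol; this step, one of those counted, lies inside that span. With a further step of this class in hand, the estimate of the reaction energy at ωB97M-V/def2-TZVP is the value at M06-2X/def2-TZVP plus 1.4 kcal/mol, give or take 0.8 kcal/mol, that span's farthest reach from its median; the margin is on the shift between the two levels alone, not on how accurate either level is; a margin of more than half the median (0.8 kcal/mol on 1.4 kcal/mol) leaves the sign of the shift settled in eight cases of ten and its size open between +0.6 kcal/mol and +2.1 kcal/mol: what carries over is which way, not how far. Worked on this step, -5.6 kcal/mol plus 1.4 kcal/mol makes -4.2 kcal/mol; at ωB97M-V/def2-TZVP the calculation gives -4.1 kcal/mol; the difference, 0.1 kcal/mol, is inside the margin; without the median shift the two values lie 1.5 kcal/mol apart.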